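Which bonds form in the step below, between which atoms, and what is its reaction energy? The ring in which the bonds change has five atoms, all of them labelled in the reaction as drawn: `CCOC(=O)[C:7]#[N+:9][O-:8].CS[CH:4]=[CH2:6]>>CCOC(=O)[C:7]1=[N:9][O:8][CH2:6][C@H:4]1SC`. As drawn, from left to right, this step is a 1,3-dipolar cycloaddition of a nitrile oxide to an alkene. On the left stands the nitrile oxide `CCOC(=O)[C:7]#[N+:9][O-:8]`. Its three reacting atoms lie in the row C7, N9, O8, with a triple bond C7-N9; N9 carries the positive formal charge, O8 carries the negative one, and C7 bears the ethyl ester group. Beside it stands the alkene `[CH2:6]=[CH:4]SC`, whose double bond joins C4 and C6. C4 bears a methylthio group and one hydrogen, and C6 is a methylene end. On the right stands the single molecule `CCOC(=O)[C:7]1=[N:9][O:8][CH2:6][C@H:4]1SC`, in which these five atoms are closed into one ring. Two bonds are new: C7-C4 forms between the nitrile carbon and the sulfur-bearing carbon, and O8-C6 forms between the oxygen and the methylene end. C4-C6 drops to a single bond. C7-N9, drawn triple on the left, is drawn double on the right. The drawing of the product carries no formal charges, and no bond is lost altogether. The ester group on C7 and the methylthio group on C4 stand on neighbouring ring atoms, and C4 is a stereocentre, drawn in one of its two mirror forms. Both reaction energies are taken between the separate, relaxed molecules of the two sides, the reactant side's energy being taken off the product side's; the geometries, the harmonic frequencies and the energies all come from one level, B3LYP-D3(BJ)/def2-SVP in the gas phase; in this class two molecules become one. The correction of this step is +4.3 kcal/mol: its reaction energy is -45.9 kcal/mol in electronic energy and -41.6 kcal/mol with zero-point energy. Every vibration keeps some energy even at absolute zero, its zero-point energy; one molecule made from two has more vibrations than the two had together. For the 22,029 computed steps of whatever class in which two molecules become one, the largest with 28 non-hydrogen atoms, the corrections have their median at +4.5 kcal/mol; +3.4 kcal/mol to +5.6 kcal/mol holds four in five; for a step whose class is not counted, that gives: electronic reaction energy plus 4.5 kcal/mol, margin 1.1 kcal/mol. That count is mostly of cycloadditions, though, and a whole class of any kind can lie outside its margin. +3.8 kcal/mol is the median correction of 1,539 counted steps of this one class; four in five of them lie from +3.0 kcal/mol to +4.6 kcal/mol; this step lies inside that range. The reaction energy with zero-point energy of a further step of this class is estimated by its electronic reaction energy plus 3.8 kcal/mol, the margin being 0.8 kcal/mol, as far as that range reaches from the median; the margins told here describe the correction's spread, not the reaction energy's accuracy. Worked on this step, the rule by the count of molecules gives -41.4 kcal/mol; computed: -41.6 kcal/mol; 0.2 kcal/mol apart, inside the count's margin of 1.1 kcal/mol. The class's rule, worked likewise: -45.9 kcal/mol plus 3.8 kcal/mol gives -42.1 kcal/mol, 0.5 kcal/mol from the computed -41.6 kcal/mol, inside the class's margin of 0.8 kcal/mol; of the two the rule by the count of molecules lands nearer.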